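In both reactions the imine `C/[N:5]=[CH:7]/C1CC1` carries a cyclopropyl group on C7 and a methyl group on N5, and each of these atoms takes part in a new bond. The diene is `[CH2:3]=[CH:6][C:1](=[CH2:2])C` in the methyl member and `[CH2:3]=[CH:6][C:1](=[CH2:2])F` in the fluoro member. Nothing on the imine differs, and C2 and C3 are methylene ends in both dienes. The one group that varies stands on C1, an inner diene carbon that takes part in no new bond and lies next to C2, which does. C6 links C1 to C3 and carries a hydrogen. The full reactions are `C[C:1]([CH:6]=[CH2:3])=[CH2:2].C/[N:5]=[CH:7]/C1CC1>>C[C:1]1=[CH:6][CH2:3][C@H:7](C2CC2)[N:5](C)[CH2:2]1` for the methyl member and `F[C:1]([CH:6]=[CH2:3])=[CH2:2].C/[N:5]=[CH:7]/C1CC1>>C[N:5]1[CH2:2][C:1](F)=[CH:6][CH2:3][C@H:7]1C1CC1` for the fluoro member. The new bonds are C3-C7 and C2-N5, and they close a ring of six atoms in the product. In that ring C1-C2 and C3-C6 drop to single bonds, C6-C1 rises to a double bond, and C7-N5 drops to a single bond. The varied group ends up on one carbon of that new double bond.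

The forecaster pictured the diene as the electron-rich partner of a weak dienophile. It reasoned that a methyl group would push electron density into the diene and raise its filled frontier orbital. The forecaster argued that fluorine would lower that orbital by its inductive pull. The forecaster thought that the terminal carbons would be less nucleophilic with fluorine on the diene. The forecaster reasoned that the groups on the imine would cancel between the members. The forecaster expected the methyl member to have the lower barrier, and it guessed a size for the gap between the two.

Unless the sentence names something else, read every energy as electronic energy at ωB97M-V/def2-TZVP on geometries from B3LYP-D3(BJ)/def2-SVP in the gas phase and every barrier as measured from the separated molecules. The members are compared by their endo transition states, and the exo ones are left out. The blind forecast that the methyl member would have the lower barrier holds: the barrier in electronic energy above the separated molecules at ωB97M-V/def2-TZVP//B3LYP-D3(BJ)/def2-SVP in the gas phase for the fluoro member, 31.2 kcal/mol, is higher than that for the methyl member, 30.0 kcal/mol. On the size of the gap, the blind forecast of 1.5 kcal/mol for the gap by which the methyl member would lie below the other, both barriers taken in electronic energy above the separated molecules at ωB97M-V/def2-TZVP//B3LYP-D3(BJ)/def2-SVP in the gas phase, came out 0.3 kcal/mol too large, which counts as a hit. Going from the methyl group on C1 to fluorine, the barrier in electronic energy above the separated molecules at ωB97M-V/def2-TZVP//B3LYP-D3(BJ)/def2-SVP in the gas phase of the fluoro member lies 1.2 kcal/mol above that of the methyl member.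

The next question concerns each member's transition state. The bond at the atom next to C1 is C2-N5, and the bond at the other end of the diene is C3-C7. By bond order is meant the Wiberg bond order in the IAO basis, at B3LYP-D3(BJ)/def2-SVP. For these two bonds, the two members are about the same in the C3-C7 distance, the C2-N5 distance, the share of its change in bond order that C3-C7 has made and the share of its change in bond order that C2-N5 has made, all at the transition state. As for its place on the path, the transition state is central in both members. Where the step ends, the reaction energy in electronic energy between the separate, relaxed molecules of the two sides at ωB97M-V/def2-TZVP//B3LYP-D3(BJ)/def2-SVP in the gas phase for the methyl member, -33.0 kcal/mol, and that for the fluoro member, -32.1 kcal/mol, are about the same. Beside these stands a second pair of barriers, where the barrier in electronic energy above the separated molecules at B3LYP-D3(BJ)/def2-SVP in the gas phase for the methyl member, 23.6 kcal/mol, is lower than that for the fluoro member, 24.8 kcal/mol.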